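A: Start with the drawings. Take the methoxy member, `COc1nc[c:6]([N:3]=[N+:1]=[N-:2])[n:9][cH:7]1>>COc1nc[c:6]2[n:9]([cH:7]1)[n:2][n:1][n:3]2`, beside the hydrogen member, `c1c[n:9][c:6]([N:3]=[N+:1]=[N-:2])cn1>>c1c[n:9]2[n:2][n:1][n:3][c:6]2cn1`. In both, the azide group is drawn on C6 through N3, with N1 in the middle and N2 at its end. C6 is also bonded to the ring nitrogen N9. N2 bonds to N9, and the new ring holds C6, N3, N1, N2 and N9.

B: And the one change? Where does it stand relative to those atoms?

A: On the ring carbon bonded to C7. That carbon carries the methoxy group in one member and a hydrogen atom in the other. C7 is bonded to N9, so the carbon with the group lies two bonds from N9 and across the ring from C6. It neither gains nor loses a bond as drawn.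

B: Then three questions. Does a group at that distance touch the barrier, and in which direction? What does it do at the transition state? Where does each step end?

A: Take the barrier. What follows is electronic energy at ωB97M-V/def2-TZVP on geometries from B3LYP-D3(BJ)/def2-SVP in the gas phase wherever nothing else is named, with each barrier counted from the reactant at its lowest located minimum. For this pair, going from the hydrogen member to the methoxy member raises the barrier in electronic energy above the reactant at its lowest located minimum at ωB97M-V/def2-TZVP//B3LYP-D3(BJ)/def2-SVP in the gas phase by 1.8 kcal/mol, from 20.9 kcal/mol to 22.7 kcal/mol.

B: Now each transition state. One bond forms as drawn, N9-N2. How far has it come in each member, and what charge sits on N2?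

A: Bond orders are Wiberg bond orders in the IAO basis and charges are IAO charges, at B3LYP-D3(BJ)/def2-SVP. For that bond and its end atom, the two members are about the same in the share of its change in bond order that N9-N2 has made and the charge on N2, all at the transition state.

B: That leaves the ring side. What charge does N9 carry in each member at that point?

A: On the ring nitrogen, the charge on N9 at the transition state of the methoxy member, -0.13 e, is more positive than that at the transition state of the hydrogen member, -0.16 e.

B: And the end of the step? Each product, `COc1cn2nnnc2cn1` and `c1cn2nnnc2cn1`, has a five-membered ring fused to the six-membered one. What energy lies between that and its reactant?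

A: For the whole step, the reaction energy in electronic energy between the separate, relaxed molecules of the two sides at ωB97M-V/def2-TZVP//B3LYP-D3(BJ)/def2-SVP in the gas phase for the methoxy member, -0.5 kcal/mol, is higher than that for the hydrogen member, -3.0 kcal/mol.

B: One last look at the barriers, on the geometry's own level?

A: Side by side, the barrier in electronic energy above the reactant at its lowest located minimum at B3LYP-D3(BJ)/def2-SVP in the gas phase for the hydrogen member, 21.6 kcal/mol, is lower than that for the methoxy member, 23.5 kcal/mol.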